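`[CH:8]#[N+:2][NH-:4].FC(F)C[C:7]#[CH:5]`

The bonds to be made are C8-C7 and N4-C5, in the step `[CH:8]#[N+:2][NH-:4].FC(F)C[C:7]#[CH:5]>>FC(F)C[c:7]1[cH:8][n:2][nH:4][cH:5]1`. No bond is drawn as breaking outright. The triple bonds C8-N2 and C7-C5 of the two reactants stay on as ring bonds of the product, and the link N2-N4 stays as well. The atoms C7, C8, N2, N4 and C5 thus close into a five-membered ring. The difluoroethyl group stands on C7, and the formal charges on N2 and N4 are gone in the product. The step drawn here, read from left to right, is a 1,3-dipolar cycloaddition of a nitrile imine to an alkyne.

How high is the barrier of this one saddle point? Is that a single number, or does it move with the kind of energy, with the level of theory and with the solvent? Unless the sentence names something else, read every energy as electronic energy at ωB97M-V/def2-TZVP on geometries from B3LYP-D3(BJ)/def2-SVP in the gas phase and every barrier as measured from the separated molecules. The calculation gives a 9.4 kcal/mol barrier above the separated molecules, in electronic energy at ωB97M-V/def2-TZVP//B3LYP-D3(BJ)/def2-SVP in the gas phase.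

The vibrational terms come next. Their opening entry is a 10.5 kcal/mol barrier above the separated molecules, in electronic energy with zero-point energy at ωB97M-V/def2-TZVP//B3LYP-D3(BJ)/def2-SVP in the gas phase. The next entry is a 10.0 kcal/mol barrier above the separated molecules, in enthalpy at ωB97M-V/def2-TZVP//B3LYP-D3(BJ)/def2-SVP in the gas phase. The free energy of activation is the difference in Gibbs free energy between the saddle point and the reactants, each taken in a stated standard state at a stated temperature. For this step the computed value is a 21.4 kcal/mol barrier above the separated molecules, in free energy (harmonic, 1 atm) at ωB97M-V/def2-TZVP//B3LYP-D3(BJ)/def2-SVP in the gas phase. A separate treatment of the low modes gives a 22.1 kcal/mol barrier above the separated molecules, in free energy (low modes after Grimme, 1 atm) at ωB97M-V/def2-TZVP//B3LYP-D3(BJ)/def2-SVP in the gas phase. A change of standard state gives a 19.5 kcal/mol barrier above the separated molecules, in free energy (harmonic, 1 M) at ωB97M-V/def2-TZVP//B3LYP-D3(BJ)/def2-SVP in the gas phase. With both changes in place, the saddle point stands at a 20.2 kcal/mol barrier above the separated molecules, in free energy (low modes after Grimme, 1 M) at ωB97M-V/def2-TZVP//B3LYP-D3(BJ)/def2-SVP in the gas phase.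

What happens when the geometries stay fixed and the method of the energy evaluation changes? Here, one set of structures, the saddle point and the minima on both sides as optimised at B3LYP-D3(BJ)/def2-SVP, gives a barrier in electronic energy above the separated molecules in the gas phase of 6.6 kcal/mol at B3LYP-D3(BJ)/def2-SVP, 8.6 kcal/mol at B3LYP-D3(BJ)/def2-TZVP, 7.8 kcal/mol at M06-2X/6-31G(d), 11.3 kcal/mol at ωB97X-D/def2-TZVP and 9.4 kcal/mol at ωB97M-V/def2-TZVP. The basis set alone changes in one comparison: set against B3LYP-D3(BJ)/def2-SVP, B3LYP-D3(BJ)/def2-TZVP//B3LYP-D3(BJ)/def2-SVP raises the barrier, counted from the separated molecules, by 2.0 kcal/mol; both barriers are in electronic energy in the gas phase. Functional and basis set both change in the next: set against B3LYP-D3(BJ)/def2-SVP, M06-2X/6-31G(d)//B3LYP-D3(BJ)/def2-SVP raises the barrier, counted from the separated molecules, by 1.2 kcal/mol; both barriers are in electronic energy in the gas phase. The same holds for the last comparison of this kind: set against B3LYP-D3(BJ)/def2-SVP, ωB97X-D/def2-TZVP//B3LYP-D3(BJ)/def2-SVP raises the barrier, counted from the separated molecules, by 4.7 kcal/mol; both barriers are in electronic energy in the gas phase.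

Solvent enters last, through two media and two continuum models for each. With the first medium, going from the gas phase to a conductor-like polarizable continuum model of acetonitrile at B3LYP-D3(BJ)/def2-SVP, in electronic energy, raises the barrier, counted from the separated molecules, by 2.2 kcal/mol, while going from the gas phase to the SMD (solvation model based on density) continuum model of acetonitrile at B3LYP-D3(BJ)/def2-SVP, in electronic energy, raises the barrier, counted from the separated molecules, by 1.3 kcal/mol. With the second, going from the gas phase to a conductor-like polarizable continuum model of toluene at B3LYP-D3(BJ)/def2-SVP, in electronic energy, raises the barrier, counted from the separated molecules, by 1.2 kcal/mol, while going from the gas phase to the SMD (solvation model based on density) continuum model of toluene at B3LYP-D3(BJ)/def2-SVP, in electronic energy, moves the barrier, counted from the separated molecules, by 0.5 kcal/mol: the two values count as about the same.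

Where does the path lead? The step reaches a -109.1 kcal/mol reaction energy between the minima at the two ends of the path, in electronic energy at ωB97M-V/def2-TZVP//B3LYP-D3(BJ)/def2-SVP in the gas phase. The optimisation level returns a -107.0 kcal/mol reaction energy between the minima at the two ends of the path, in electronic energy at B3LYP-D3(BJ)/def2-SVP in the gas phase.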